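A forecaster given this case had the structures, the bonds that change, the level, the medium and the question asked. It had no number of the calculation. The reaction as drawn is `C[C@H:7]1[CH:8]=[C:6](c2ccccc2F)[CH2:3][C:5](=O)[O:1]1>>C/[CH:7]=[CH:8]\[C:6](c1ccccc1F)=[CH2:3].O=[C:5]=[O:1]`.

The step drawn here, read from left to right, is a retro-hetero-Diels-Alder loss of carbon dioxide from a 3,6-dihydro-2-pyranone to a diene.

The reactant `C[C@H:7]1[CH:8]=[C:6](c2ccccc2F)[CH2:3][C:5](=O)[O:1]1` holds a six-membered ring made of O1, C5, C3, C6, C8 and C7. C5 is the carbonyl carbon of the ester group, bonded to O1 and to the methylene carbon C3. C6 carries the fluorophenyl ring and is double-bonded to C8, while C7 carries the methyl group and closes the ring onto O1. On the right stand the diene `[CH2:3]=[C:6](/[CH:8]=[CH:7]\C)c1ccccc1F` and carbon dioxide, `O=[C:5]=[O:1]`. Two bonds break, C3-C5 and C7-O1. C3-C6 and C8-C7 each rise to a double bond in the diene, C6-C8 drops to a single bond, and O1-C5 rises to a double bond in the carbon dioxide. The drawing fixes these atoms and bonds. It leaves open how high the barrier stands, how long the two breaking bonds are at the transition state, and where that state sits on the path.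

The forecaster reasoned that the ring would open with both bonds breaking in a single event. It pictured both bonds stretched beyond ordinary single-bond lengths at the transition state. The forecaster thought the barrier would come from the loss of a carbon-carbon bond and a carbon-oxygen bond, both of which would go before the gain from carbon dioxide and the conjugated diene could be felt. The forecaster expected the aryl group at C6 to help, since the developing C3-C6 double bond would be conjugated with that ring. The methyl group at C7 should likewise help at the carbon losing its oxygen. The forecaster argued that the release of a gas molecule should move the transition state somewhat toward the reactant, and that the cost of breaking the bonds would keep it near the middle. In the end the forecaster guessed one figure for the barrier and one length for each of C3-C5 and C7-O1, and it judged the transition state central overall.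

The calculation locates a transition state with a single imaginary frequency of 432i cm-1. The path runs in one stage.

Height comes next. For the energies, what follows is free energy (harmonic, 1 M) at B3LYP-D3(BJ)/def2-TZVP on geometries from B3LYP-D3(BJ)/def2-SVP in the gas phase wherever nothing else is named, with each barrier counted from the reactant at its lowest located minimum. The step faces a barrier in free energy (harmonic, 1 M) above the reactant at its lowest located minimum at B3LYP-D3(BJ)/def2-TZVP//B3LYP-D3(BJ)/def2-SVP in the gas phase that comes to 35.7 kcal/mol. The blind forecast of 38.0 kcal/mol for the barrier in free energy (harmonic, 1 M) above the reactant at its lowest located minimum at B3LYP-D3(BJ)/def2-TZVP//B3LYP-D3(BJ)/def2-SVP in the gas phase was 2.3 kcal/mol too high. The balance of the whole step stands as a reaction energy of -12.1 kcal/mol in free energy (harmonic, 1 M) between the separate, relaxed molecules of the two sides at B3LYP-D3(BJ)/def2-TZVP//B3LYP-D3(BJ)/def2-SVP in the gas phase.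

The next length in question belongs to the carbon-carbon bond of the ring, with C3-C5 measuring 1.52 Å at the reactant end of the path and C3-C5 measuring 1.71 Å at the transition state. The forecast of 2.25 Å for C3-C5 was 0.54 Å too long. For the carbon-oxygen bond the optimised structures have C7-O1 measuring 1.44 Å at the reactant end of the path and C7-O1 measuring 2.30 Å at the transition state. The forecast of 2.30 Å for C7-O1 was exactly right, which counts as a hit.

Electron distribution at the saddle point is the remaining matter. The charges are IAO charges and the bond orders are of Wiberg's kind, in the IAO basis, at B3LYP-D3(BJ)/def2-SVP. The oxygen O1 carries -0.33 e on O1 at the reactant end of the path and -0.47 e on O1 at the transition state. The carbon C7 carries 0.09 e on C7 at the reactant end of the path and 0.06 e on C7 at the transition state. Within the ring the saddle point has a bond order of 1.21 for C3-C6, a bond order of 1.47 for C8-C7 and a bond order of 1.39 for C6-C8. The carbon dioxide unit shows a bond order of 1.51 for O1-C5. For the two breaking bonds, the bond order of C7-O1 at the transition state, 0.22, is smaller than that of C3-C5, 0.68.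

In the motion across the saddle point, of the stretching of the two breaking bonds in the imaginary mode, C7-O1 makes up 57%. Along the path C7-O1 changes before C3-C5, and C7-O1 is further along than C3-C5 at the transition state. The step has a synchronicity of 0.57 at the transition state. C3-C5 has made 30% of its change in bond order at the transition state, and C7-O1 has made 76% of its change in bond order. The two breaking bonds have made 53% of their change in bond order on average. The blind forecast that the transition state would be central holds: the transition state is central. For steps of this kind the more reliable ωB97M-V/def2-TZVP puts the barrier about 9 kcal/mol higher than B3LYP-D3(BJ)/def2-TZVP does. ωB97M-V/def2-TZVP also gives this step a reaction energy of -6.1 kcal/mol in free energy.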